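Which bonds are made and which are broken in `CC[C:7](C)=[C:2]=O.COC(C)=[C:4]=[O:5]>>CC[C@:7]1(C)[C:2](=O)[O:5]/[C:4]1=C(\C)OC`?

As drawn, from left to right, this step is a [2+2] cycloaddition of two ketenes to a 4-alkylidene beta-lactone (the diketene type).

C7-C4 forms, and C2-O5 forms; each of these two new bonds joins an atom of one ketene to an atom of the other. Neither atom pair of the old bonds comes apart: C7-C2 drops to a single bond, and C4-O5 drops to a single bond. C7 and C2 come from the ketene on the left, where C7 carries an ethyl and a methyl group and C2 is the central carbon, double-bonded to its oxygen. C4 and O5 come from the other ketene, where C4 is the central carbon and O5 the oxygen, and the carbon double-bonded to C4 carries a methoxy and a methyl group. The product is one molecule with a four-membered ring. Its ring atoms run C7, C2, O5, C4. C2 is now a lactone carbonyl carbon, bonded to O5 in the ring. C4 bears the exocyclic double bond, drawn with a defined geometry, to the carbon with the methoxy and methyl groups. C7 is a quaternary centre with four different substituents, ethyl, methyl, C2 and C4, and it is drawn with one defined configuration.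

In this class two molecules become one; the level is B3LYP-D3(BJ)/def2-SVP in the gas phase, for geometries and harmonic frequencies too; both reaction energies are taken between the separate, relaxed molecules of the two sides, the reactant side's energy being taken off the product side's. This step has an electronic reaction energy of -43.5 kcal/mol; with zero-point energy it stands at -39.5 kcal/mol: a correction of +4.0 kcal/mol. The correction is a change in zero-point energy, the energy that every vibration keeps even at absolute zero: where two molecules join, part of their translation and rotation turns into new vibrations, which add to the product side's zero-point energy. Class aside, over 22,029 computed steps in which two molecules become one, none larger than 28 non-hydrogen atoms, the corrections have their median at +4.5 kcal/mol; +3.4 kcal/mol to +5.6 kcal/mol holds four in five; a step of an unknown class can go by this: add 4.5 kcal/mol to its electronic reaction energy, give or take 1.1 kcal/mol. That margin comes from the classes counted, most of them cycloadditions, and holds less often outside them. In this class by itself 134 steps are counted: a median correction of +4.1 kcal/mol, with four in five from +3.8 kcal/mol to +4.7 kcal/mol; this step's own correction lies inside that range. The class's rule gives a further step's reaction energy with zero-point energy as its electronic reaction energy plus 4.1 kcal/mol, give or take 0.6 kcal/mol (how far that range reaches from its median); neither margin says how accurate a reaction energy is at this level: each measures the spread of the correction. On this step, by the count of molecules alone, -43.5 kcal/mol plus 4.5 kcal/mol gives -39.0 kcal/mol, 0.5 kcal/mol from the computed -39.5 kcal/mol: inside the count's margin of 1.1 kcal/mol. With the class's median instead, -43.5 kcal/mol plus 4.1 kcal/mol makes -39.4 kcal/mol, 0.1 kcal/mol away from the computed -39.5 kcal/mol, inside the class's margin of 0.6 kcal/mol; the nearer estimate is the class's.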